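In `C[C:9](=[O:3])[C:6](C1OCCO1)=[C:1]=[O:10].FC(F)(F)[CH:4]=[O:5]>>C[C:9]1=[C:6](C2OCCO2)[C:1](=[O:10])[O:5][C@@H:4](C(F)(F)F)[O:3]1` two bonds have to be made, O3-C4 and C1-O5, and three drawn double bonds have to give way to single bonds. The step drawn here, read from left to right, is a [4+2] cycloaddition of an alpha-oxoketene with a carbonyl compound to a 1,3-dioxin-4-one. The ketene partner `C[C:9](=[O:3])[C:6](=[C:1]=[O:10])C1OCCO1` carries a ketone group in which C9 is double-bonded to O3, and C9 also bears a methyl group. A single bond joins C9 to C6, and C6 is double-bonded to C1, the ketene carbon, which is in turn double-bonded to O10. C6 bears a third substituent, a five-membered ring with two oxygen atoms, attached through the ring carbon that lies between those oxygens. The aldehyde partner `[O:5]=[CH:4]C(F)(F)F` has C4 double-bonded to O5, and C4 bears one hydrogen and a trifluoromethyl group. The ketone oxygen O3 bonds to the aldehyde carbon C4, and the aldehyde oxygen O5 bonds to the ketene carbon C1. The chain O3, C9, C6, C1 and the pair C4, O5 are thereby joined at both ends, so a ring closes. O3-C9 drops to a single bond, as do C4-O5 and C6-C1, and C9-C6 rises to a double bond. New in `C[C:9]1=[C:6](C2OCCO2)[C:1](=[O:10])[O:5][C@@H:4](C(F)(F)F)[O:3]1` is a six-membered ring of O3, C4, O5, C1, C6 and C9, with a double bond between C9 and C6. C4 now bears two ring oxygens beside its hydrogen and trifluoromethyl group, and it is drawn with a defined configuration. C1 now bears the ring oxygen O5 and the carbonyl oxygen O10. The geometries come from B3LYP-D3(BJ)/def2-SVP; the barriers, electronic energies in the gas phase, count from the complex of the two partners. From the separated molecules this step's barrier at M06-2X/def2-TZVP reads 3.7 kcal/mol; they first bind to a complex 7.3 kcal/mol below them, and from that complex the barriers here are counted. At M06-2X/def2-TZVP this step's barrier is 11.0 kcal/mol, at ωB97M-V/def2-TZVP 10.3 kcal/mol: a move by -0.7 kcal/mol. For that change the class's median is -1.1 kcal/mol over 248 steps computed alike; eight of ten lie between -1.5 kcal/mol and -0.7 kcal/mol; this step lies at the upper edge of that span. In eight of ten or more of these steps the class's median, added to the barrier at M06-2X/def2-TZVP, gave the barrier at ωB97M-V/def2-TZVP to within 0.4 kcal/mol: on a next step of the class computed alike allow for that much. This step's own sum, 9.9 kcal/mol, misses its barrier at ωB97M-V/def2-TZVP by 0.4 kcal/mol: within the allowance; taken as it is, the barrier at M06-2X/def2-TZVP misses that at ωB97M-V/def2-TZVP by 0.7 kcal/mol; this step is one of the 248 steps counted.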